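In the azide `CC[N:5]=[N+:7]=[N-:1]` an ethyl group sits on N5, N5 is bonded to N7, and N7 is bonded to the terminal N1. In the alkyne `Fc1cc(F)cc([C:4]#[CH:9])c1` C9 carries a hydrogen, and C4 carries a phenyl ring with two fluorine atoms. As drawn, the reaction is `CC[N:5]=[N+:7]=[N-:1].Fc1cc(F)cc([C:4]#[CH:9])c1>>CC[n:5]1[n:7][n:1][c:4](-c2cc(F)cc(F)c2)[cH:9]1`. The step drawn here, read from left to right, is a 1,3-dipolar cycloaddition of an azide to an alkyne. The new bonds are N5-C9 and N1-C4. The product carries a five-membered ring of N5, N7, N1, C4 and C9, with the ethyl group on N5 and the aryl ring on C4.

The forecaster judged that the ethyl group would do little electronically. The forecaster thought that the aryl ring should lower the frontier orbital energies of the alkyne and help its interaction with the azide. The forecaster reasoned that both reagents would have to distort considerably from linear geometries, which would keep the addition slow. The aryl ring was thought to trim the barrier slightly. The forecaster argued that two pi bonds would be traded for two new sigma bonds. A triazole ring would arise as well, and conjugation with the aryl ring should add a small bonus. The step should therefore be strongly exothermic.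

The setting, unless another is named: electronic energy, ωB97M-V/def2-TZVP//B3LYP-D3(BJ)/def2-SVP, the gas phase, with a barrier measured from the separated molecules. At the transition state the reacting atoms form a ring of five atoms. The calculation finds a barrier that comes to 19.3 kcal/mol in electronic energy above the separated molecules at ωB97M-V/def2-TZVP//B3LYP-D3(BJ)/def2-SVP in the gas phase. The blind forecast of 23.0 kcal/mol for the barrier in electronic energy above the separated molecules at ωB97M-V/def2-TZVP//B3LYP-D3(BJ)/def2-SVP in the gas phase lies 3.7 kcal/mol over the calculated value. The same saddle point can also be counted from the complex of the two partners, which gives a barrier that comes to 23.0 kcal/mol in electronic energy above the complex of the two partners at ωB97M-V/def2-TZVP//B3LYP-D3(BJ)/def2-SVP in the gas phase. The two zeros can be compared at the level of the geometries as well. Counted from the complex of the two partners the barrier in electronic energy at B3LYP-D3(BJ)/def2-SVP in the gas phase is 5.5 kcal/mol higher than counted from the separated molecules. The depth of the complex is no sharp number here: in a double-zeta basis close partners borrow each other's basis functions, and that lowers both the complex and the transition state by a few kcal/mol against the separated molecules.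

The same geometries can carry other levels of theory. On the geometries optimised at B3LYP-D3(BJ)/def2-SVP, the saddle point's and those of the minima on both sides, the barrier in electronic energy above the separated molecules in the gas phase comes to 14.1 kcal/mol at B3LYP-D3(BJ)/def2-SVP, 19.1 kcal/mol at M06-2X/6-311+G(d,p), 19.4 kcal/mol at ωB97X-D/6-311+G(d,p), 17.7 kcal/mol at ωB97X-D/def2-SVP and 19.3 kcal/mol at ωB97M-V/def2-TZVP. Each level can also be read as a shift against the level of the geometries. With B3LYP-D3(BJ)/def2-SVP as the reference, M06-2X/6-311+G(d,p)//B3LYP-D3(BJ)/def2-SVP gives a barrier, counted from the separated molecules, that is 5.0 kcal/mol higher, in electronic energy in the gas phase. In the same comparison, with B3LYP-D3(BJ)/def2-SVP as the reference, ωB97X-D/6-311+G(d,p)//B3LYP-D3(BJ)/def2-SVP gives a barrier, counted from the separated molecules, that is 5.3 kcal/mol higher, in electronic energy in the gas phase, and with B3LYP-D3(BJ)/def2-SVP as the reference, ωB97X-D/def2-SVP//B3LYP-D3(BJ)/def2-SVP gives a barrier, counted from the separated molecules, that is 3.6 kcal/mol higher, in electronic energy in the gas phase. Among the continuum models, acetonitrile comes first: going from the gas phase to a conductor-like polarizable continuum model of acetonitrile at B3LYP-D3(BJ)/def2-SVP, in electronic energy, raises the barrier, counted from the separated molecules, by 1.3 kcal/mol, and going from the gas phase to the SMD (solvation model based on density) continuum model of acetonitrile at B3LYP-D3(BJ)/def2-SVP, in electronic energy, moves the barrier, counted from the separated molecules, by 0.1 kcal/mol: the two values count as about the same. Toluene comes next: going from the gas phase to a conductor-like polarizable continuum model of toluene at B3LYP-D3(BJ)/def2-SVP, in electronic energy, moves the barrier, counted from the separated molecules, by 0.8 kcal/mol: the two values count as about the same, and going from the gas phase to the SMD (solvation model based on density) continuum model of toluene at B3LYP-D3(BJ)/def2-SVP, in electronic energy, moves the barrier, counted from the separated molecules, by 0.4 kcal/mol: the two values count as about the same.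

What remains is the end of the path. The path closes with a reaction energy of -73.4 kcal/mol in electronic energy between the minima at the two ends of the path at ωB97M-V/def2-TZVP//B3LYP-D3(BJ)/def2-SVP in the gas phase. The optimising level gives a reaction energy of -71.5 kcal/mol in electronic energy between the minima at the two ends of the path at B3LYP-D3(BJ)/def2-SVP in the gas phase. The two sides show a reaction energy of -77.1 kcal/mol in electronic energy between the separate, relaxed molecules of the two sides at ωB97M-V/def2-TZVP//B3LYP-D3(BJ)/def2-SVP in the gas phase. As to the energy of the whole step, the blind forecast of -62.0 kcal/mol for the reaction energy in electronic energy between the separate, relaxed molecules of the two sides at ωB97M-V/def2-TZVP//B3LYP-D3(BJ)/def2-SVP in the gas phase lies 15.1 kcal/mol over the calculated value.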